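Which bonds change in the step `O=[C:9]=[CH:4]Cl.CC(C)[CH:8]=[O:3]>>CC(C)[C@H:8]1[C@@H:4](Cl)[C:9](=O)[O:3]1`, the addition of chloroketene to isobutyraldehyde, and how high is its barrier?

On the ketene side, C4 carries a chlorine atom and a hydrogen atom and is doubly bonded to C9. C9 is the central carbon of the ketene: it bears no hydrogen, and its other neighbour is the terminal oxygen, also held by a double bond. On the aldehyde side, C8 carries a hydrogen atom and an isopropyl group and is doubly bonded to O3, and O3 has C8 as its one neighbour. No atom of either partner bears a formal charge as drawn.

The product as drawn holds a four-membered ring of three carbons and one oxygen. Going round that ring, O3 is joined to C8, C8 to C4, C4 to C9, and C9 back to O3. Two new bonds are needed for that: C4-C8 forms and C9-O3 forms. Each of the two double bonds between the reacting atoms gives up one bond: C4-C9 drops to a single bond, and C8-O3 drops to a single bond. The bookkeeping closes, for each of the four atoms has as many bonds in the product as in its reactant, counting a double bond as two. The terminal oxygen stays doubly bonded to C9, so the ring carries a carbonyl group at C9, next to the ring oxygen O3, and the product is a lactone. The chlorine stands on C4, next to that carbonyl carbon, and the isopropyl group stands on C8, next to O3. C4 and C8 are stereocentres in the drawn product, each with four different groups. The drawn structures name the bonds that change; the height of the barrier comes from the calculation.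

Energies are electronic, at B3LYP-D3(BJ)/def2-SVP; the barrier is counted from the complex of the two partners; each number in a solvent rests on single points at the gas-phase geometries and is set against the gas phase; 0.5 kcal/mol or less counts as about the same. The calculation finds a barrier of 19.2 kcal/mol in the gas phase. With the conductor-like model, acetonitrile lowers the barrier by 1.3 kcal/mol; toluene lowers it by 0.6 kcal/mol. With SMD, acetonitrile lowers the barrier by 2.0 kcal/mol; toluene lowers it by 1.1 kcal/mol. For acetonitrile SMD leaves the barrier 0.7 kcal/mol below the conductor-like model's, the larger of the two gaps between the models. By charge is meant the IAO charge. The labelled atoms are C4, the ketene carbon with the chlorine, C9, the central ketene carbon, C8, the aldehyde carbon, and O3, the aldehyde oxygen; at them C4-C8 forms, C9-O3 forms, C4-C9 drops to a single bond and C8-O3 drops to a single bond. Signs aside, the labelled atoms bear about as much charge at the transition state as at the reactant end of the path. In every 100 steps computed alike whose labelled atoms bear about as much charge, signs aside, at the transition state, acetonitrile in the conductor-like model lowers the barrier in 51, raises it in 16 and leaves it about the same in 33: this step belongs to the 51 with the lower barrier; in SMD acetonitrile lowers this step's barrier.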